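Which bonds, named by their atom labels, have to be made and broken in `CC(C)(C)O/[C:2]([CH:8]=[CH2:7])=[CH:6]/[CH:9]=[C:5]=O>>CC(C)(C)O[C:2]1=[CH:8][CH2:7][C:5](=O)[CH:9]=[CH:6]1`? The step drawn here, read from left to right, is a six-electron ring closure of a dienylketene to a cyclohexa-2,4-dienone. One bond has to be made: C5-C7 forms, joining the ketene carbon C5 to the methylene end C7 of the vinyl group. None has to be broken outright: each pair of atoms bonded in the reactant is still bonded in the product, and the remaining changes lie in the double bonds. The reactant is an open chain. In it, C5 carries the oxygen and a double bond to C9, C9 is singly bonded to C6, and C6 is double-bonded to C2, which carries a tert-butoxy group through its oxygen and also the vinyl group C8-C7. The product is a ring of six carbons, with the tert-butoxy group on the ring carbon C2. On the way to it, C5-C9 drops to a single bond, C6-C2 drops to a single bond, and C8-C7 drops to a single bond. C9-C6 rises to a double bond, and C2-C8 rises to a double bond. In the product, the new bond links a ketone carbon, C5, which bears no hydrogen, to a ring methylene, C7, which bears two. The comparison is of electronic energies in the gas phase; both levels are run on one set of geometries, from B3LYP-D3(BJ)/def2-SVP; each reaction energy is taken between the reactant and the product, each at its lowest located minimum. At B3LYP-D3(BJ)/def2-SVP this step's reaction energy is -25.8 kcal/mol; at B3LYP-D3(BJ)/def2-TZVP it is -23.5 kcal/mol: the reaction energy shifts by +2.3 kcal/mol. In this class, with 127 steps counted, shifts run from +2.5 kcal/mol to +4.2 kcal/mol in eight cases of ten, with a median of +3.3 kcal/mol; this step is among those counted and lies under that span. With a further step of this class in hand, the reaction energy at B3LYP-D3(BJ)/def2-TZVP is estimated as the one at B3LYP-D3(BJ)/def2-SVP plus 3.3 kcal/mol, with a margin of 0.9 kcal/mol, as far as that span reaches from the median; that margin is on the change of level alone. Applied to this step, the rule turns -25.8 kcal/mol into -22.5 kcal/mol (plus 3.3 kcal/mol), against -23.5 kcal/mol at B3LYP-D3(BJ)/def2-TZVP, a gap of 1.0 kcal/mol, outside the margin.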